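Read the chain off the drawing. In `C1COC([C:9]([CH2:1][CH2:8][CH:5]=[CH2:6])=[CH2:3])O1` the six reacting carbons run C3, C9, C1, C8, C5, C6. C3 and C6 are terminal methylene ends, each in a double bond, C3 to C9 and C6 to C5. C1 and C8 are the two saturated methylene groups in the middle, joined to each other. C5 bears one hydrogen. C9 has no hydrogen at all: its remaining bond goes to the acetal carbon of a five-membered ring that holds two oxygens. That ring is the only substituent on the reacting chain.

The bond changes can be read from the drawn reaction `C1COC([C:9]([CH2:1][CH2:8][CH:5]=[CH2:6])=[CH2:3])O1>>C1COC([C:9](=[CH2:1])[CH2:3][CH2:6][CH:5]=[CH2:8])O1`. C6-C3 forms between the two chain ends. C8-C1 breaks in the middle. C9-C3 drops to a single bond and C6-C5 drops to a single bond, while C1-C9 rises to a double bond and C5-C8 rises to a double bond. The product `C=CCCC(=C)C1OCCO1` is the same compound as the starting diene, with only the labels moved. In the transition state the reacting atoms form a ring of six atoms, in a chair shape.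

What would one expect from the drawing alone? The forecaster reasoned that the acetal group has no pi system to join with the reacting carbons. It should therefore act much like an alkyl group, and its effect on the barrier was expected to be a marginal lowering. The forecaster reasoned that reactant and product are the same compound, so that the transition state should sit midway. To the forecaster the same symmetry meant that the new bond and the old bond should change together. The path was expected to run in one stage, with no intermediate. For the height, the forecaster guessed a value typical of a plain diene of this kind.

Now to the computed path. For the conventions, the level is B3LYP-D3(BJ)/def2-SVP in the gas phase and the energies are given in electronic energy, unless something else is named; a barrier is counted from the minimum at the reactant end of the path. In what comes next, charges are IAO charges and bond orders are Wiberg bond orders in the IAO basis.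

The place to look is the top of the hill, with the chain ends C3 and C6 on one side of the six-atom ring and the middle carbons C1 and C8 on the other: at 50% of the stretch of the path in which the bonds change the electronic energy at B3LYP-D3(BJ)/def2-SVP in the gas phase is 32.2 kcal/mol above the minimum at the reactant end of the path, with C6-C3 at 2.04 Å (bond order 0.50), C8-C1 at 2.04 Å (0.50). As for the location of the saddle point, the blind forecast that the transition state would be central holds: judged by how far the bond changes have come, the transition state is central. On the sequence of the two sigma bonds, the forecast that the two bonds would change together along the path is left without a verdict here.

Next, look at the same two pairs of atoms close to the product end of the stretch. There, at 97% of the stretch of the path in which the bonds change the electronic energy at B3LYP-D3(BJ)/def2-SVP in the gas phase is 11.1 kcal/mol above the minimum at the reactant end of the path, with C6-C3 at 1.58 Å (bond order 0.94), C8-C1 at 2.59 Å (0.06). The blind forecast that the path would run in one stage holds: the path has a single stage.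

That leaves the height of the hill. The geometry level yields a barrier of 32.2 kcal/mol in electronic energy above the minimum at the reactant end of the path at B3LYP-D3(BJ)/def2-SVP in the gas phase. A single-point energy on the same geometries comes out as a barrier of 37.1 kcal/mol in electronic energy above the minimum at the reactant end of the path at ωB97M-V/def2-TZVP//B3LYP-D3(BJ)/def2-SVP in the gas phase. Regarding the height, the blind forecast of 33.0 kcal/mol for the barrier in electronic energy above the minimum at the reactant end of the path at B3LYP-D3(BJ)/def2-SVP in the gas phase was 0.8 kcal/mol too high, which counts as a hit.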